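Which bonds change when this alcohol meets this aldehyde, and what barrier does the step have?

Start with the groups on the reacting atoms in the drawing: `C[CH2:5][OH:4].C[C@@H](OC(F)(F)F)[CH:1]=[O:6]>>C[CH:5]=[O:4].C[C@@H](OC(F)(F)F)[CH2:1][OH:6]`. The step drawn here, read from left to right, is an uncatalysed transfer of two hydrogens from an alcohol to a carbonyl group. The alcohol is ethanol: C5 carries a methyl group, H5 and one further hydrogen, and its oxygen O4 carries H4. The carbonyl partner is an aldehyde: C1 is double-bonded to O6, carries one hydrogen, and is joined to a stereocentre. That neighbouring carbon bears a methyl group, a hydrogen and a trifluoromethoxy group, whose oxygen joins it to the carbon with three fluorines. H5 passes from C5 to C1: the H5-C5 bond breaks and the H5-C1 bond forms. H4 passes from O4 to O6: the O4-H4 bond breaks and the H4-O6 bond forms. C5-O4 rises to a double bond, and ethanol becomes acetaldehyde, `C[CH:5]=[O:4]`. C1-O6 drops to a single bond, and the aldehyde becomes the alcohol `C[C@H]([CH2:1][OH:6])OC(F)(F)F`, in which C1 carries two hydrogens and O6 carries the former H4.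

As its zero a barrier has the separated molecules; nothing was optimised in a solvent model: the gas-phase geometries are kept, and the energy in such a model is computed on them as they are; the barriers told here are electronic energies, all at B3LYP-D3(BJ)/def2-SVP. This step has a barrier of 18.3 kcal/mol in a conductor-like polarizable continuum model of acetonitrile and one of 17.3 kcal/mol in the SMD (solvation model based on density) continuum model of acetonitrile: a change of -1.0 kcal/mol. Across the 249 steps counted in this class, the median shift of the barrier is -0.8 kcal/mol; eight of ten lie between -1.0 kcal/mol and -0.5 kcal/mol; this step is one of the counted; it lies at the lower edge of that span. As for a further step of this class, its barrier in the conductor-like model of acetonitrile less 0.8 kcal/mol stands for the one in the SMD model of acetonitrile, in most cases within 0.3 kcal/mol, the span's greatest distance from the median; what the margin covers is the shift's spread among the counted steps, not a model's error. Carried out on this step, the rule gives 18.3 kcal/mol less 0.8 kcal/mol, that is 17.5 kcal/mol; computed in the SMD model of acetonitrile, the barrier is 17.3 kcal/mol; the two lie 0.2 kcal/mol apart, inside the margin; the barrier in the conductor-like model of acetonitrile, left as it is, lies 1.0 kcal/mol from the value computed in the SMD model of acetonitrile.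

How often such an estimate holds was counted on some computed cases of the class; for further cases it may hold less often.

On the same geometries the more reliable ωB97M-V/def2-TZVP puts this step's gas-phase barrier 9.0 kcal/mol higher than B3LYP-D3(BJ)/def2-SVP does.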